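`O=C[C:4]([CH:3]=[CH2:6])=[CH2:8].C/[N:5]=[CH:7]/c1ccncc1`

The formyl group sits on C4, the internal diene carbon, which also carries the methylene end C8 and is joined to C3. On the imine, a methyl group sits on N5 and a pyridine ring on C7. The reaction as drawn is `O=C[C:4]([CH:3]=[CH2:6])=[CH2:8].C/[N:5]=[CH:7]/c1ccncc1>>C[N:5]1[CH2:6][CH:3]=[C:4](C=O)[CH2:8][C@@H:7]1c1ccncc1`. As drawn, from left to right, this step is a hetero-Diels-Alder reaction of a diene with a heterodienophile. C8-C7 and C6-N5 form, and a six-membered ring containing N5 closes. C4-C3 rises to a double bond. C8-C4, C3-C6 and C7-N5 each drop to a single bond. The transition state is endo, and its reacting atoms form a ring of six atoms.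

The forecaster reasoned that a neutral imine without an acid or an activating group on nitrogen should be a weak dienophile. It expected a barrier noticeably higher than in a simple all-carbon case. Trading two pi bonds for two sigma bonds should be strongly downhill in an all-carbon case. The forecaster reasoned that the imine double bond should be comparatively stable and that its conjugation with the pyridine ring would be lost. Conjugation of the remaining ring double bond with the formyl group was thought to compensate in part. The forecaster expected a clearly exothermic but not extreme reaction energy somewhat less negative than in a typical all-carbon case.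

What follows is electronic energy at ωB97M-V/def2-TZVP on geometries from B3LYP-D3(BJ)/def2-SVP in the gas phase, with each barrier counted from the separated molecules, wherever nothing else is named. The calculation arrives at a barrier of 21.3 kcal/mol at ωB97M-V/def2-TZVP//B3LYP-D3(BJ)/def2-SVP in the gas phase, in electronic energy, above the separated molecules. The blind forecast of 27.0 kcal/mol for the barrier in electronic energy above the separated molecules at ωB97M-V/def2-TZVP//B3LYP-D3(BJ)/def2-SVP in the gas phase lies 5.7 kcal/mol over the calculated value.

With zero-point energy, the step has a barrier of 22.9 kcal/mol at ωB97M-V/def2-TZVP//B3LYP-D3(BJ)/def2-SVP in the gas phase, in electronic energy with zero-point energy, above the separated molecules. Enthalpy gives a barrier of 22.1 kcal/mol at ωB97M-V/def2-TZVP//B3LYP-D3(BJ)/def2-SVP in the gas phase, in enthalpy, above the separated molecules. The free energy of activation is the free-energy difference between the saddle point and its starting point, the quantity that enters a rate expression. The harmonic treatment comes to a barrier of 36.7 kcal/mol at ωB97M-V/def2-TZVP//B3LYP-D3(BJ)/def2-SVP in the gas phase, in free energy (harmonic, 1 atm), above the separated molecules, and its counterpart at the other standard state is a barrier of 34.8 kcal/mol at ωB97M-V/def2-TZVP//B3LYP-D3(BJ)/def2-SVP in the gas phase, in free energy (harmonic, 1 M), above the separated molecules. Treating the low modes after Grimme gives a barrier of 35.5 kcal/mol at ωB97M-V/def2-TZVP//B3LYP-D3(BJ)/def2-SVP in the gas phase, in free energy (low modes after Grimme, 1 M), above the separated molecules.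

The geometries can also stay fixed while the energy method varies. Side by side, with the saddle point and the minima on both sides kept as optimised at B3LYP-D3(BJ)/def2-SVP, the barrier in electronic energy above the separated molecules in the gas phase comes to 14.9 kcal/mol at B3LYP-D3(BJ)/def2-SVP, 29.0 kcal/mol at B3LYP/6-31G(d), 18.2 kcal/mol at M06-2X/6-311+G(d,p), 22.4 kcal/mol at ωB97X-D/def2-TZVP and 21.3 kcal/mol at ωB97M-V/def2-TZVP.

At B3LYP-D3(BJ)/def2-SVP, in electronic energy, the SMD (solvation model based on density) continuum model of acetonitrile in place of the gas phase moves the barrier, counted from the separated molecules, by 0.8 kcal/mol: the two values count as about the same.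

The step ends with a reaction energy of -32.6 kcal/mol at ωB97M-V/def2-TZVP//B3LYP-D3(BJ)/def2-SVP in the gas phase, in electronic energy, between the minima at the two ends of the path. The separated species give a reaction energy of -37.1 kcal/mol at ωB97M-V/def2-TZVP//B3LYP-D3(BJ)/def2-SVP in the gas phase, in electronic energy, between the separate, relaxed molecules of the two sides. The blind forecast of -26.0 kcal/mol for the reaction energy in electronic energy between the separate, relaxed molecules of the two sides at ωB97M-V/def2-TZVP//B3LYP-D3(BJ)/def2-SVP in the gas phase lies 11.1 kcal/mol over the calculated value.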